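At the reactant end of the path no bond has started to change, and the two molecules are as drawn: `[CH:5]#[N+:8][NH-:4].CS(=O)(=O)[C:7](C)=[CH2:9]>>CS(=O)(=O)[C@:7]1(C)[NH:4][N:8]=[CH:5][CH2:9]1`.

The step drawn here, read from left to right, is a 1,3-dipolar cycloaddition of a nitrile imine to an alkene.

What is the nitrile imine? It is `[CH:5]#[N+:8][NH-:4]`, a chain of three heavy atoms. C5 carries one hydrogen and is drawn with a triple bond to N8. N8 carries no hydrogen and a formal positive charge. A single bond joins N8 to N4, which carries one hydrogen and a formal negative charge. Hydrogen is the only substituent at either end of this chain.

What is the alkene? It is `CS(=O)(=O)[C:7](C)=[CH2:9]`, with its double bond between C7 and C9. C9 is a methylene end with two hydrogens. C7 has no hydrogen. It bears a methyl group and a sulfonyl group, attached through sulfur, and that sulfur holds two oxygens and a further methyl group. Both substituents of the alkene therefore stand on one carbon, C7.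

Which atoms meet? C5, at one end of the chain, meets the methylene end, and the new bond C5-C9 forms. N4, at the other end of the chain, meets the substituted carbon, and the new bond N4-C7 forms. Two bonds form in this step, and no bond breaks. At the saddle point the reacting atoms form a ring of five atoms: C5, N8, N4, C7 and C9.

What becomes of the bonds already present? C5-N8 drops to a double bond. C9-C7 drops to a single bond. N8-N4 is drawn as a single bond on both sides of the reaction.

What comes out at the other end of the path? The product is `CS(=O)(=O)[C@:7]1(C)[NH:4][N:8]=[CH:5][CH2:9]1`. Its ring runs from C7 through N4, N8, C5 and C9 back to C7. N4 still carries its hydrogen, C5 its hydrogen and C9 its two hydrogens. C7 now has four different neighbours: the methyl carbon, the sulfur, N4 and C9. The product is drawn with no formal charges.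

A bond's progress is the share made of its change in Wiberg bond order from end to end of the path; the energies, electronic, in the gas phase, at B3LYP-D3(BJ)/def2-SVP, count from the complex of the two partners. The step has a barrier of 8.2 kcal/mol and a reaction energy of -54.9 kcal/mol. The saddle point in numbers: C5-C9 2.26 Å (bond order 0.29) and N4-C7 2.45 Å (bond order 0.20).

24%: so far, on the mean, the two forming bonds have come at the saddle point; over 273 steps of the class, computed alike, the median is 23%, and the middle eight tenths run from 19% to 26%: this step lies inside that span. Up to a reaction energy of -56.0 kcal/mol, their median, these steps make up the more downhill half, with saddle points at a median of 22%; the other half at 25%: in this class the bonds have come less far at the saddle points of the more downhill steps; this step is of the less downhill half. Beside two other classes computed alike, from the most downhill on, each with its median reaction energy and the median of how far the bonds have come at its saddle points: this step's class, 273 steps: -56.0 kcal/mol, 23%; a propargyl Claisen-type [3,3]-sigmatropic rearrangement to an allene, 120 steps: -24.9 kcal/mol, 38%; a Chugaev elimination, 42 steps: +2.6 kcal/mol, 45%. Within 4 points of the median of this step's class: there lie eight of ten or more of its steps, and so much a next step of the class has to allow for; less far the more downhill that next step is.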